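Start with the groups around the reacting atoms. In the furan `N#C[c:2]1[cH:7][cH:5]o[cH:9]1` the cyano group sits on C2. C2 lies between C7 and C9, and C9 and C5 are the two carbons next to the ring oxygen. In the aldehyde `C1CC1[CH:3]=[O:1]` the carbonyl carbon C3 carries a cyclopropyl ring and a hydrogen, and O1 is the carbonyl oxygen.

The product `N#C[C:2]1=[CH:7][C@H:5]2O[C@@H:9]1[O:1][C@@H:3]2C1CC1` tells what has to happen. C5-C3 forms and C9-O1 forms, which ties the aldehyde across the two carbons that flank the furan oxygen. C9 ends up bonded to two oxygens, the old ring oxygen and O1. Inside the old furan, C5-C7 drops to a single bond, C2-C9 drops to a single bond, and C7-C2 rises to a double bond that still bears the cyano group. The carbonyl bond C3-O1 drops to a single bond. At the saddle point the reacting atoms form a ring of six atoms, and the approach is the exo one.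

The saddle point and the minima on both sides of it were optimised at B3LYP-D3(BJ)/def2-SVP in the gas phase; each further level is a single point on those structures. What does a change of level do to the barrier of this one step? And what does the dispersion term contribute? A word on conventions comes before any energy: unless something else is named, an energy here is an electronic energy at B3LYP-D3(BJ)/def2-SVP in the gas phase, and a barrier is counted from the separated molecules.

Take the dispersion term as the opening item: at B3LYP-D3(BJ)/def2-SVP, in electronic energy, the D3(BJ) dispersion term lowers the barrier, counted from the separated molecules, by 6.0 kcal/mol. Next comes the other basis set with the dispersion term kept in place: going from B3LYP-D3(BJ)/def2-SVP to B3LYP-D3(BJ)/6-31G(d)//B3LYP-D3(BJ)/def2-SVP, in electronic energy in the gas phase, lowers the barrier, counted from the separated molecules, by 1.2 kcal/mol. Then the remaining level, which differs in both respects: going from B3LYP-D3(BJ)/def2-SVP to ωB97M-V/def2-TZVP//B3LYP-D3(BJ)/def2-SVP, in electronic energy in the gas phase, moves the barrier, counted from the separated molecules, by 0.7 kcal/mol, which counts as about the same.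

Now the heights themselves, in that order of levels. The optimisation's own level yields a barrier in electronic energy above the separated molecules at B3LYP-D3(BJ)/def2-SVP in the gas phase that comes to 28.5 kcal/mol. With the dispersion term left out, the computed value is a barrier in electronic energy above the separated molecules at B3LYP/def2-SVP//B3LYP-D3(BJ)/def2-SVP in the gas phase that comes to 34.5 kcal/mol. The single point with the other basis set has a barrier in electronic energy above the separated molecules at B3LYP-D3(BJ)/6-31G(d)//B3LYP-D3(BJ)/def2-SVP in the gas phase that comes to 27.4 kcal/mol. The final single point returns a barrier in electronic energy above the separated molecules at ωB97M-V/def2-TZVP//B3LYP-D3(BJ)/def2-SVP in the gas phase that comes to 29.3 kcal/mol.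

How does the bicyclic product stand against the separate furan and aldehyde? The calculation finds a reaction energy in electronic energy between the separate, relaxed molecules of the two sides at B3LYP-D3(BJ)/def2-SVP in the gas phase that comes to 8.6 kcal/mol. Leaving the dispersion term out results in a reaction energy in electronic energy between the separate, relaxed molecules of the two sides at B3LYP/def2-SVP//B3LYP-D3(BJ)/def2-SVP in the gas phase that comes to 15.1 kcal/mol. The other basis set comes with a reaction energy in electronic energy between the separate, relaxed molecules of the two sides at B3LYP-D3(BJ)/6-31G(d)//B3LYP-D3(BJ)/def2-SVP in the gas phase that comes to 6.8 kcal/mol. The remaining level has a reaction energy in electronic energy between the separate, relaxed molecules of the two sides at ωB97M-V/def2-TZVP//B3LYP-D3(BJ)/def2-SVP in the gas phase that comes to 4.8 kcal/mol.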